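Exam question: take the step `Fc1ccccc1[C:8]#[N+:4][S-:6].c1cc([C:5]#[CH:3])co1>>Fc1ccccc1-[c:8]1[n:4][s:6][cH:3][c:5]1-c1ccoc1` from its structures to its barrier and its end point. How far have C8-C5 and S6-C3 come at the transition state?

As drawn, from left to right, this step is a 1,3-dipolar cycloaddition of a nitrile sulfide to an alkyne. Partner A is `Fc1ccccc1[C:8]#[N+:4][S-:6]`, which bears N4, S6 and C8, and partner B is `[CH:3]#[C:5]c1ccoc1`, which bears C3 and C5.

Start with the drawing. In partner A, C8 is joined to a benzene ring that carries fluorine on the neighbouring ring carbon. C8-N4 is drawn as a triple bond, N4 carries the formal positive charge and S6 the formal negative charge. In partner B, C5-C3 is drawn as a triple bond, C3 carries hydrogen and C5 carries a furan ring. Two bonds form: C8-C5 and S6-C3. The product holds a five-membered ring in which nitrogen and sulfur are neighbours, with the fluorinated ring on C8 and the furan ring on C5.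

This leaves several open questions. How long are the forming bonds at the saddle point, how much of the two drawn triple bonds remains there, and which partner gives up charge?

The optimised structure has 2.39 Å for C8-C5 and 2.52 Å for S6-C3 at the transition state. The same two bonds end with a C8-C5 distance of 1.45 Å at the product end of the path and an S6-C3 distance of 1.72 Å.

For the electronic picture, the charges are IAO charges and the bond orders are of Wiberg's kind, in the IAO basis, at B3LYP-D3(BJ)/def2-SVP. The forming bonds show C8-C5 with a bond order of 0.21 at the transition state and S6-C3 with a bond order of 0.32. The two drawn triple bonds show C8-N4 with a bond order of 2.17 and C5-C3 with a bond order of 2.51. On average the two forming bonds stand at 22% of their change in bond order, and this is an early transition state.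

Which way does charge move? Partner A has given up 0.09 e of charge at the transition state, and partner B has taken up 0.09 e of charge at the transition state.

How does the path run? The path runs in one stage.

Now the energies: energies are given in electronic energy at ωB97M-V/def2-TZVP//B3LYP-D3(BJ)/def2-SVP in the gas phase, unless something else is named, and a barrier is counted from the complex of the two partners. How high is the climb? The calculation finds a 17.4 kcal/mol barrier in electronic energy above the complex of the two partners at ωB97M-V/def2-TZVP//B3LYP-D3(BJ)/def2-SVP in the gas phase.

What does bending the two partners into shape cost, and what does their interaction pay back? The 15.5 kcal/mol of electronic energy to distort partner A, the 9.9 kcal/mol of electronic energy to distort partner B and the electronic interaction energy of -18.7 kcal/mol between them add up to the barrier of 6.7 kcal/mol in electronic energy above the separated molecules at B3LYP-D3(BJ)/def2-SVP in the gas phase.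

Where does the step end? In the calculation it closes with a reaction energy of -77.7 kcal/mol in electronic energy between the minima at the two ends of the path at ωB97M-V/def2-TZVP//B3LYP-D3(BJ)/def2-SVP in the gas phase.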